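The groups at the reacting atoms can be read off the drawing of this step, `N[C:5](O)([OH:2])[C@H:9]1C[O:4]1>>N[C@@:5]1(O)[O:4]C[C@@H:9]1[OH:2]`. The bonds that change in this step: two carbon-oxygen bonds form and two carbon-oxygen bonds break; the members of its class, steps that start from one molecule, drawn from two public data sets and recomputed here, share this pattern. In the steps of one class the same bonds change and the same ones share an atom; the members have at most 9 non-hydrogen atoms.

The reactant `N[C:5](O)([OH:2])[C@H:9]1C[O:4]1` has seven non-hydrogen atoms and carries no formal charge. Its carbon C5 is a saturated centre with four neighbours: an amino group, two hydroxyl groups and the ring carbon C9. The oxygen of one of those hydroxyl groups is the reacting atom O2. C9 belongs to a three-membered ring, which is completed by a methylene carbon and the ether oxygen O4. Besides its two ring bonds, C9 bears one hydrogen and its bond to C5, and it is drawn as a stereocentre. O4 has two neighbours, C9 and the methylene carbon. Two oxygen atoms and two carbon atoms are therefore involved in the change, and C5 and C9 are directly bonded to each other. In the step, C5-O2 breaks and C9-O4 breaks, which opens the three-membered ring. C5-O4 forms and C9-O2 forms. What is new in the product `N[C@@:5]1(O)[O:4]C[C@@H:9]1[OH:2]` is a four-membered ring of C5, O4, the methylene carbon and C9. C5 now bears the ring oxygen O4 beside its amino and hydroxyl groups, and it is drawn as a stereocentre. C9 now bears the hydroxyl group of O2.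

In this class one molecule passes through the saddle point; its barriers here are measured from the minimum at the reactant end of the path, at B3LYP-D3(BJ)/def2-SVP, on that level's own geometries and harmonic frequencies, the gas ideal at 1 atm, 298.15 K. A Gibbs free energy of activation adds to the electronic barrier the changes in zero-point energy, thermal enthalpy and, times minus the temperature, entropy. The electronic barrier of this step, 61.6 kcal/mol, becomes 58.9 kcal/mol in free energy: the correction amounts to -2.7 kcal/mol. Taken alone the entropy term amounts to -0.5 kcal/mol; with one molecule, translation is kept and rotation nearly so, and what changes is vibration. 127 steps counted for the class: a median correction of -3.5 kcal/mol, four in five between -4.9 kcal/mol and -2.6 kcal/mol; this step's correction lies inside that range. With only the electronic barrier of a further step in hand: take off 3.5 kcal/mol, keep 1.4 kcal/mol as margin; at least four of five counted steps lay inside. On this step the rule predicts 58.1 kcal/mol, the calculation finds 58.9 kcal/mol, 0.8 kcal/mol away, inside the margin.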